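Student: What is the barrier of this step, `N#CC[N:6]=[N+:3]=[N-:8].CC(=O)OC[C:4]1=[CH:9]CCC1>>CC(=O)OC[C@:4]12CCC[C@H:9]1[N:6](CC#N)[N:3]=[N:8]2`, and does "the barrier" mean one number?

Tutor: Start with the drawing. N6 is the azide nitrogen that carries the cyanomethyl group, N3 is the central nitrogen, and N8 is the terminal one. On the alkene, C4 carries a methylene arm that ends in the ester group, and C9 holds one hydrogen. Both alkene carbons belong to a five-membered carbon ring. The drawing shows two new bonds, N6-C9 and N8-C4, and these close a new ring through N6, N3, N8, C4 and C9.

The step drawn here, read from left to right, is a 1,3-dipolar cycloaddition of an azide to an alkene.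

From the structures, the forecaster reasoned that the cyanomethyl group should make the azide a somewhat better acceptor toward the alkene. It expected a penalty for N8 bonding to the substituted carbon C4. The forecaster thought that the ring carbons should pyramidalise easily. For the overall energy, the forecaster reasoned that two sigma bonds should replace two pi bonds and that the new quaternary centre should erode that gain only modestly.

Now for the number you asked about. Unless something else is named, an energy here is an electronic energy at ωB97M-V/def2-TZVP on geometries from B3LYP-D3(BJ)/def2-SVP in the gas phase and a barrier is counted from the separated molecules. The calculation finds a 14.9 kcal/mol barrier in electronic energy above the separated molecules at ωB97M-V/def2-TZVP//B3LYP-D3(BJ)/def2-SVP in the gas phase. On the height of the climb, the blind forecast of 22.0 kcal/mol for the barrier in electronic energy above the separated molecules at ωB97M-V/def2-TZVP//B3LYP-D3(BJ)/def2-SVP in the gas phase lies 7.1 kcal/mol over the calculated value.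

That is one choice of zero. The two partners can also sit together in a complex, and that minimum at the reactant end of the path is a starting point of its own. From there the path shows a 20.2 kcal/mol barrier in electronic energy above the complex of the two partners at ωB97M-V/def2-TZVP//B3LYP-D3(BJ)/def2-SVP in the gas phase.

And how far apart do the two zeros lie on the geometries' own level? Counted from the complex of the two partners the barrier in electronic energy at B3LYP-D3(BJ)/def2-SVP in the gas phase is 7.4 kcal/mol higher than counted from the separated molecules. One caution: in a basis of this size each partner borrows the other's basis functions once the two are close, which lowers the complex and the transition state by a few kcal/mol against the separated molecules (basis-set superposition).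

Now keep the structures and change only the method. One set of structures, the saddle point and the minima on both sides as optimised at B3LYP-D3(BJ)/def2-SVP, gives a barrier in electronic energy above the separated molecules in the gas phase of 7.8 kcal/mol at B3LYP-D3(BJ)/def2-SVP, 16.4 kcal/mol at B3LYP/6-31G(d), 13.5 kcal/mol at ωB97X-D/6-311+G(d,p) and 14.9 kcal/mol at ωB97M-V/def2-TZVP. Step by step, in electronic energy in the gas phase, the change from B3LYP-D3(BJ)/def2-SVP to B3LYP/6-31G(d)//B3LYP-D3(BJ)/def2-SVP raises the barrier, counted from the separated molecules, by 8.6 kcal/mol. In the same way, in electronic energy in the gas phase, the change from B3LYP-D3(BJ)/def2-SVP to ωB97X-D/6-311+G(d,p)//B3LYP-D3(BJ)/def2-SVP raises the barrier, counted from the separated molecules, by 5.7 kcal/mol.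

Finally, let us see where the step leads. The step ends on a reaction energy that comes to -39.2 kcal/mol in electronic energy between the separate, relaxed molecules of the two sides at ωB97M-V/def2-TZVP//B3LYP-D3(BJ)/def2-SVP in the gas phase. The blind forecast of -32.0 kcal/mol for the reaction energy in electronic energy between the separate, relaxed molecules of the two sides at ωB97M-V/def2-TZVP//B3LYP-D3(BJ)/def2-SVP in the gas phase lies 7.2 kcal/mol over the calculated value. The path shows a reaction energy that comes to -31.8 kcal/mol in electronic energy between the minima at the two ends of the path at ωB97M-V/def2-TZVP//B3LYP-D3(BJ)/def2-SVP in the gas phase. The optimised structures give a reaction energy that comes to -28.6 kcal/mol in electronic energy between the minima at the two ends of the path at B3LYP-D3(BJ)/def2-SVP in the gas phase.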